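The question: which bonds change in this step, how do its barriers from two kinds of calculation stand to each other and to its class, and what is to be allowed for on a next step of that class?

The reactant `C[C:2]1(C)[CH2:8][N:7](c2cccc([N+](=O)[O-])c2)[C:9]1=O` carries two methyl groups on C2, a quaternary carbon with no hydrogen, whose ring neighbours are the methylene carbon C8 and the carbonyl carbon C9. N7 closes the four-membered ring between C8 and C9 and bears no hydrogen; its third substituent is a phenyl ring with a nitro group meta to the ring carbon bonded to N7. The step as drawn is `C[C:2]1(C)[CH2:8][N:7](c2cccc([N+](=O)[O-])c2)[C:9]1=O>>C[C:2](C)=[CH2:8].O=[N+]([O-])c1cccc([N:7]=[C:9]=O)c1`. As drawn, from left to right, this step is a [2+2] cycloreversion of a beta-lactam to an alkene and an isocyanate.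

Going round the ring, the bonds run C2-C8, C8-N7, N7-C9 and C9-C2, and the two that break, C2-C9 and C8-N7, lie opposite each other. The ring is gone in the products. C2-C8 rises to a double bond in `[CH2:8]=[C:2](C)C`, where C2 bears its two methyl groups and C8 bears two hydrogens as a terminal methylene end. N7-C9 rises to a double bond in `O=[C:9]=[N:7]c1cccc([N+](=O)[O-])c1`, where C9 is bound only to N7 and to its oxygen, as the central carbon of the isocyanate group, and N7 bears the nitrophenyl ring.

Both barriers are electronic energies in the gas phase, counted from the reactant at its lowest located minimum, on geometries from B3LYP-D3(BJ)/def2-SVP. Between B3LYP-D3(BJ)/def2-SVP and B3LYP-D3(BJ)/def2-TZVP this step's barrier moves by -4.5 kcal/mol: from 57.1 kcal/mol to 52.6 kcal/mol. In its class 46 steps are computed alike, median move -4.9 kcal/mol; eight of ten are found in the span from -5.3 kcal/mol to -4.2 kcal/mol: this step lies inside that span. For a next step of this class computed alike, add the class's median to its barrier at B3LYP-D3(BJ)/def2-SVP and allow 0.7 kcal/mol either way for the barrier at B3LYP-D3(BJ)/def2-TZVP: no fewer than eight of ten counted steps lay within the allowance. The bare distance between this step's two barriers is 4.5 kcal/mol; the sum with the median, 52.2 kcal/mol, is 0.4 kcal/mol off, within the allowance. None of the 46 steps counted is this step.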